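`C[CH:4]([C:2](=O)O)[NH:1][CH:9]=[CH2:6]`

The bonds to make and break, C2-C6 and C4-C2, stand in this reaction: `C[CH:4]([C:2](=O)O)[NH:1][CH:9]=[CH2:6]>>C[CH-:4]/[NH+:1]=[CH:9]\[CH2:6][C:2](=O)O`. The steps classed with this one are steps that start from one molecule, taken from a public data set and computed anew; they share one pattern of bonds with it: a carbon-carbon bond forms, a carbon-carbon bond breaks, a carbon-nitrogen single bond becomes a double bond and a carbon-carbon double bond becomes a single bond. Membership goes by the changing bonds and by which of them share an atom, not by what else the molecule bears; the largest member has 9 non-hydrogen atoms.

What is the reactant? It is an open-chain amino acid with a vinyl group on its nitrogen. N1 bears one hydrogen and is bonded to C4 and to the vinyl carbon C9. C4 bears one hydrogen, a methyl group and C2, the carbon of the carboxylic acid group. C9 bears one hydrogen and a double bond to C6, the terminal methylene carbon.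

Where does the carboxylic acid group go? Its carbon C2 changes partners across the chain C4, N1, C9, C6. C4-C2 breaks, C2-C6 forms, and C9-C6 drops to a single bond. The group therefore ends on the far end of the former vinyl unit, three bonds along the chain from C4.

What is new in the product? C6 is now a saturated methylene carbon between C9 and C2. N1 is drawn with a positive formal charge, a double bond to C9 and its one hydrogen. C4, next to it, is drawn with a negative formal charge and now bears only its methyl group and one hydrogen besides N1.

Both barriers are electronic energies in the gas phase, counted from the minimum at the reactant end of the path, on geometries from B3LYP-D3(BJ)/def2-SVP. Between B3LYP-D3(BJ)/def2-SVP and ωB97M-V/def2-TZVP this step's barrier moves by +4.0 kcal/mol: from 42.9 kcal/mol to 46.9 kcal/mol. Among the 38 steps of its class computed alike the median move is +5.1 kcal/mol; between +2.8 kcal/mol and +7.4 kcal/mol lie eight of ten: this step lies inside that span. Add the class's median to a barrier at B3LYP-D3(BJ)/def2-SVP: in eight of ten or more of these steps the sum lay within 2.3 kcal/mol of the barrier at ωB97M-V/def2-TZVP; on a next step of the class allow for as much. For this step the sum of 42.9 kcal/mol and the median is 48.0 kcal/mol; the barrier at ωB97M-V/def2-TZVP is 46.9 kcal/mol, 1.1 kcal/mol away, within the allowance; without the median the distance is 4.0 kcal/mol. This step belongs to the 38 steps counted.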